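Bonds to make and break in `CC(=O)[C:6]#[N+:5][O-:4].CS/[CH:1]=[CH:8]/C>>CS[C@H:1]1[O:4][N:5]=[C:6](C(C)=O)[C@@H:8]1C`: C6-C8 and O4-C1 are the two that form, and nothing on the drawing breaks outright. As drawn, from left to right, this step is a 1,3-dipolar cycloaddition of a nitrile oxide to an alkene. The nitrile oxide is `CC(=O)[C:6]#[N+:5][O-:4]`. Its reacting chain is C6, N5, O4, with C6 triple-bonded to N5, the formal plus charge on N5 and the formal minus charge on O4. C6 carries no hydrogen; its one other neighbour is the carbonyl carbon of the acetyl group. The two ends of the chain are C6 and O4, with N5 in the middle. The alkene is `C/[CH:8]=[CH:1]/SC`, a vinyl sulfide: C1 and C8 are joined by the double bond, C1 bears the methylthio group and a hydrogen, and C8 bears the methyl group and a hydrogen. As drawn, the sulfur and the methyl carbon lie trans across that double bond. Now pair the ends. C6, the carbon with the acetyl group, joins C8, the carbon with the methyl group. O4 joins C1, the carbon with the sulfur. C8-C1 drops to a single bond. C6-N5 goes from triple to double as drawn. The formal charges on N5 and O4 are gone in `CS[C@H:1]1[O:4][N:5]=[C:6](C(C)=O)[C@@H:8]1C`, which has a new ring through C1, O4, N5, C6 and C8, with C6-N5 as its one double bond. C1 now bears O4 beside the methylthio group and its hydrogen, C8 bears C6 beside the methyl group and its hydrogen, and C6 keeps the acetyl group. C1 and C8 are stereocentres as drawn. The geometries come from B3LYP-D3(BJ)/def2-SVP; the barriers, electronic energies in the gas phase, count from the complex of the two partners. Counted from the separated molecules this step's barrier at M06-2X/def2-TZVP is 8.7 kcal/mol: the two first bind to a complex 7.2 kcal/mol below them, and it is from that complex that the climb to the saddle point starts; so the barriers here count from it. At M06-2X/def2-TZVP this step's barrier is 15.9 kcal/mol, at ωB97M-V/def2-TZVP 14.7 kcal/mol: a move by -1.2 kcal/mol. That move has a median of -2.7 kcal/mol in its class (1,474 steps computed alike) and runs from -3.3 kcal/mol to -1.8 kcal/mol in eight of ten: this step lies over the upper end of that span. Add the class's median to a barrier at M06-2X/def2-TZVP: in eight of ten or more of these steps the sum lay within 0.9 kcal/mol of the barrier at ωB97M-V/def2-TZVP; on a next step of the class allow for as much. On this step itself 15.9 kcal/mol with the median added gives 13.2 kcal/mol, 1.5 kcal/mol from the 14.7 kcal/mol at ωB97M-V/def2-TZVP: outside that allowance; with nothing added the two barriers lie 1.2 kcal/mol apart; this step is itself among the 1,474 steps counted.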